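The nitrile oxide `[O-:3][N+:9]#[C:5]Cl` carries a chlorine on its carbon end, C5. Its other end is O3, drawn with a formal negative charge, and N9 stands between the two with a formal positive charge. The partner `O=C1CCC[CH:1]=[C:2]1F` is a six-membered ring ketone. Its double bond joins C1, which carries one hydrogen, to C2, which carries a fluorine and stands next to the ring carbonyl. The two ends of the dipole differ, and so do the two ends of the double bond.

Which ring carbon takes which end of the dipole? On path 1, C5-C1 and O3-C2 form: `Cl[C:5]#[N+:9][O-:3].O=C1CCC[CH:1]=[C:2]1F>>O=C1CCC[C@H:1]2[C:5](Cl)=[N:9][O:3][C@@:2]12F`. On path 2, C5-C2 and O3-C1 form: `Cl[C:5]#[N+:9][O-:3].O=C1CCC[CH:1]=[C:2]1F>>O=C1CCC[C@H:1]2[O:3][N:9]=[C:5](Cl)[C@@:2]12F`. Each path closes a five-membered ring of C5, N9, O3, C1 and C2 onto the six-membered ring. C1-C2 drops to a single bond and C5-N9 drops to a double bond on both paths. Path 1 puts O3 beside the fluorine on C2, and path 2 puts C5 there.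

Which path should have the lower barrier? The forecaster reasoned that the filled orbital of the dipole would meet the empty orbital of the enone. It reasoned that this empty orbital would have its largest lobe on C1 and that C5 should attach there, mistaking C5 for the more nucleophilic end, which in a nitrile oxide is the oxygen. The forecaster thought that O3 would then close onto C2. The chlorine on C5 should also sit better on the bare C1, and the small oxygen end should tolerate C2 with its fluorine and carbonyl neighbours. The forecaster expected that path 1 would have the lower barrier.

What follows is electronic energy at ωB97M-V/def2-TZVP on geometries from B3LYP-D3(BJ)/def2-SVP in the gas phase wherever nothing else is named, with each barrier counted from the separated molecules. In the calculation, the blind forecast that path 1 would have the lower barrier does not hold: the barrier in electronic energy above the separated molecules at ωB97M-V/def2-TZVP//B3LYP-D3(BJ)/def2-SVP in the gas phase on path 2, 8.7 kcal/mol, and that on path 1, 8.6 kcal/mol, are about the same.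

How wide is the gap between the two? Set side by side, the barrier in electronic energy above the separated molecules at ωB97M-V/def2-TZVP//B3LYP-D3(BJ)/def2-SVP in the gas phase of path 1 and that of path 2 lie 0.1 kcal/mol apart, which counts as about the same. On that gap, path 1 and path 2 lie too close to name a winner.

The saddle points themselves are the next question. The bond orders are of Wiberg's kind, in the IAO basis and the charges are IAO charges, at B3LYP-D3(BJ)/def2-SVP. Read in these terms, the transition state is early in both paths. C5-C1 has covered 26% of the way to its product bond order at the transition state of path 1, and O3-C2 has covered 13% of the way to its product bond order. The other ring closure has its own pair of new bonds: C5-C2 has covered 25% of the way to its product bond order at the transition state of path 2, and O3-C1 has covered 25% of the way to its product bond order.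

Where does the charge sit in these two structures? The two paths are about the same in the charge on C5 and the charge on O3, all at the transition state. The ring carbons C1 and C2 are the atoms to compare. There the calculation has a charge of -0.17 e on C1 at the transition state of path 1 and a charge of 0.26 e on C2. The same two atoms on the other path carry a charge of -0.10 e on C1 at the transition state of path 2 and a charge of 0.21 e on C2.

What lies at the far end of each path? The two fused products differ in which ring carbon holds the oxygen, and each has its own reaction energy: the reaction energy in electronic energy between the separate, relaxed molecules of the two sides at ωB97M-V/def2-TZVP//B3LYP-D3(BJ)/def2-SVP in the gas phase on path 1, -62.5 kcal/mol, is lower than that on path 2, -55.0 kcal/mol.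

How do the barriers stand with the method that supplied the geometries? With that method, the barrier in electronic energy above the separated molecules at B3LYP-D3(BJ)/def2-SVP in the gas phase on path 2, 4.3 kcal/mol, is higher than that on path 1, 2.9 kcal/mol.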